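Take the two ketones as drawn, `C[C@@H:3]1[CH:7]=[C:4](C(F)(F)F)[CH2:6][C:2]1=[O:1]` and `C[C@H:3]1[CH:7]=[C:4](C=O)[CH2:6][C:2]1=[O:1]`. Each is a five-membered ring holding one ketone and one ring double bond. The ketone carbon is C2, with O1 on it. On one side of C2 sits C3, which carries a methyl group; on the other side sits the ring methylene C6. The ring double bond runs from C7 to C4, and C4 carries the one group that differs: trifluoromethyl in one member, formyl in the other.

Both reactions make the same kind of change. C3-C2 breaks and C6-C2 breaks, and C2 leaves with O1 as carbon monoxide. C2-O1 rises to a triple bond, C3-C7 rises to a double bond, C4-C6 rises to a double bond and C7-C4 drops to a single bond, which leaves an open-chain diene. The varied group stands on C4, an atom that keeps its neighbours but moves its double bond from C7 to C6. C4 is also next to C6, one of the two carbons that let go of C2.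

The forecaster reasoned that the formyl group would accept electron density from the growing diene at the transition state. It reasoned that this delocalisation should help the transition state more than the reactant. The forecaster argued that the trifluoromethyl group would pull on C4 by induction and offer no such conjugation. It expected the formyl member to have the lower barrier and named a figure for the gap.

The level is ωB97M-V/def2-TZVP//B3LYP-D3(BJ)/def2-SVP in the gas phase and the energies are given in electronic energy, unless something else is named; a barrier is counted from the reactant at its lowest located minimum. On the ranking of the pair: the blind forecast that the formyl member would have the lower barrier holds: the barrier in electronic energy above the reactant at its lowest located minimum at ωB97M-V/def2-TZVP//B3LYP-D3(BJ)/def2-SVP in the gas phase for the trifluoromethyl member, 54.0 kcal/mol, is higher than that for the formyl member, 52.9 kcal/mol. The blind forecast of 2.0 kcal/mol for the gap by which the formyl member would lie below the other, both barriers taken in electronic energy above the reactant at its lowest located minimum at ωB97M-V/def2-TZVP//B3LYP-D3(BJ)/def2-SVP in the gas phase, came out 0.9 kcal/mol too large, which counts as a hit.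

Going from the formyl group to the trifluoromethyl group on C4, the barrier in electronic energy above the reactant at its lowest located minimum at ωB97M-V/def2-TZVP//B3LYP-D3(BJ)/def2-SVP in the gas phase of the trifluoromethyl member lies 1.1 kcal/mol above that of the formyl member. Alongside these, the barrier in electronic energy above the reactant at its lowest located minimum at B3LYP-D3(BJ)/def2-SVP in the gas phase for the formyl member, 49.6 kcal/mol, is lower than that for the trifluoromethyl member, 51.5 kcal/mol.

Now to the two transition states, bond by bond. By bond order is meant the Wiberg bond order in the IAO basis, by charge the IAO charge, at B3LYP-D3(BJ)/def2-SVP. The group sits next to C6. The bond to ask about next is C6-C2, the breaking bond on that side of the ring. C6-C2 at the transition state of the formyl member, 1.93 Å, is shorter than that bond at the transition state of the trifluoromethyl member, 2.09 Å. The other breaking bond is C3-C2, on the side of the methyl group. C3-C2 at the transition state of the formyl member, 2.36 Å, is longer than that bond at the transition state of the trifluoromethyl member, 2.18 Å.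

Inside each structure the two breaking bonds can be set against each other. C3-C2 at the transition state of the formyl member, 2.36 Å, is longer than C6-C2, 1.93 Å. At the transition state of the formyl member, C6-C2 is less advanced than C3-C2. C6-C2 at the transition state of the trifluoromethyl member, 2.09 Å, is shorter than C3-C2, 2.18 Å. The transition state is central in both members. For the carbons at the two breaking bonds, the two members are about the same in the charge on C3, the charge on C6 and the charge on C2, all at the transition state.

The step ends in a diene and carbon monoxide, and the reaction energy in electronic energy between the separate, relaxed molecules of the two sides at ωB97M-V/def2-TZVP//B3LYP-D3(BJ)/def2-SVP in the gas phase for the formyl member, 24.5 kcal/mol, and that for the trifluoromethyl member, 24.2 kcal/mol, are about the same.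

Does the C6-C2 distance at the transition state go along with the barrier here?

In this pair the lower barrier in electronic energy above the reactant at its lowest located minimum at ωB97M-V/def2-TZVP//B3LYP-D3(BJ)/def2-SVP in the gas phase goes with the shorter C6-C2 distance at the transition state.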